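`CC(=O)N(C)c1cccc(-[n:1]2[n:6][n:9][c:3](C)[n:5]2)c1`

A: Start at the ring. It is a five-membered tetrazole ring of four nitrogens and one carbon. N1 carries the aryl ring, C3 carries a methyl group, and N6, N9 and N5 carry no substituent.

B: What else is on the aryl ring?

A: One further group, meta to N1: an amide nitrogen bearing a methyl and an acetyl group. No bond at that group changes.

B: Write the step down.

A: The step as drawn runs `CC(=O)N(C)c1cccc(-[n:1]2[n:6][n:9][c:3](C)[n:5]2)c1>>CC(=O)N(C)c1cccc([N-:1][N+:5]#[C:3]C)c1.[N:6]#[N:9]`.

B: Walk me round the ring. Which neighbours does each atom have?

A: N1 sits between N6 and N5. N6 is bonded to N9, N9 to C3, C3 to N5, and N5 back to N1.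

B: Which atoms leave?

A: N6 and N9, an adjacent pair. Their neighbours outside the pair are N1 and C3, so C3-N9 and N1-N6 break, two bonds in all. N6-N9 is drawn as a triple bond in the dinitrogen that leaves.

B: And what stays behind?

A: A chain of three atoms: N1 with the aryl group, then N5, then C3 with its methyl group. N5 keeps both of its neighbours. The product `C[C:3]#[N+:5][N-:1]c1cccc(N(C)C(C)=O)c1` is a nitrile imine, drawn with a negative charge on N1, a positive charge on N5 and a triple bond for C3-N5.

B: Does a bond form between atoms that were apart?

A: None does. Every connection in the two products already exists in the ring as drawn. Read from right to left, N6 and N9 add across the ends of the chain, N1 and C3.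

B: How high is the pass for this ring opening?

A: Each number in a solvent rests on single points at the gas-phase geometries, in electronic energy at B3LYP-D3(BJ)/def2-SVP, and is set against the gas phase; the barrier is counted from the minimum at the reactant end of the path; up to 0.5 kcal/mol counts as about the same.

B: For the opening of the ring, the calculation finds a barrier of 38.3 kcal/mol in the gas phase.

A: The aryl group is on N1 on both sides of the arrow.

B: In the conductor-like model acetonitrile raises the barrier by 1.1 kcal/mol and toluene raises it by 0.7 kcal/mol.

A: In SMD acetonitrile raises the barrier by 1.9 kcal/mol and toluene raises it by 1.3 kcal/mol.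

B: C3 keeps its methyl group on both sides of the arrow.

A: The two continuum models part most for acetonitrile: SMD gives a barrier 0.8 kcal/mol higher than the conductor-like model.

B: By charge is meant the IAO charge.

A: The labelled atoms are the five ring atoms as drawn, N1, N6, N9, C3 and N5, and at them C3-N9 and N1-N6 break while C3-N5 and N6-N9 are drawn as triple bonds in the products.

B: The labelled atoms bear 0.50 e less charge, whatever its sign, at the transition state than at the reactant end of the path.

A: In every 100 steps computed alike whose labelled atoms bear over 0.10 e less charge, signs aside, at the transition state, acetonitrile in the conductor-like model lowers the barrier in 31, raises it in 34 and leaves it about the same in 35: this step belongs to the 34 with the higher barrier; in SMD acetonitrile raises this step's barrier.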